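`CC(C)[C:6]#[N+:1][O-:2].C/[CH:5]=[CH:7]/C=O`

What does swapping one group on the alkene do to this ring closure?

The single change is the group on C7: `C/[CH:5]=[CH:7]/C=O` carries a formyl group there, `C/[CH:7]=[CH:5]/C` a methyl group, and the other molecule, `CC(C)[C:6]#[N+:1][O-:2]`, takes part in both. C5 carries a methyl group in both members. C7 is itself a reacting atom: C6-C7 forms at it, and O2-C5 forms at C5, the carbon next to it. The two new bonds close a five-membered ring made of C6, N1, O2, C5 and C7. The varied group sits directly on an atom that gains a bond, next to the atom that gains the other.

That leaves three things to ask. How high is the barrier in each member? Which of the two new bonds answers to the change at the transition state? And where does each reaction end?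

Start with the barrier. Barriers are counted from the separated molecules; unless something else is named they are given in electronic energy, in the gas phase, at ωB97M-V/def2-TZVP//B3LYP-D3(BJ)/def2-SVP. For this pair, going from the formyl member to the methyl member raises the barrier in electronic energy above the separated molecules at ωB97M-V/def2-TZVP//B3LYP-D3(BJ)/def2-SVP in the gas phase by 5.8 kcal/mol, from 8.8 kcal/mol to 14.6 kcal/mol.

Now look at the two transition states, where the transition state is early in both members. Each new bond can be followed by its length and by its bond order, and bond orders are Wiberg bond orders in the IAO basis, at B3LYP-D3(BJ)/def2-SVP. The varied group stands on C7. The bond to ask about at the outset is C6-C7, the one that C7 itself makes. At that bond, the two members are about the same in the C6-C7 distance and the share of its change in bond order that C6-C7 has made, all at the transition state.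

Then comes O2-C5, the bond that joins the oxygen to C5. How long is it in each member, and how far has it come? O2-C5 at the transition state of the formyl member, 2.18 Å, is shorter than that bond at the transition state of the methyl member, 2.37 Å. In terms of bond order, the share of its change in bond order that O2-C5 has made at the transition state of the methyl member, 23%, is smaller than that at the transition state of the formyl member, 30%. For the formyl member, the two new bonds can also be set against each other: O2-C5 and C6-C7 are about equally far along at the transition state of the formyl member.

Next comes the end of the step, the ring product of each member: the reaction energy in electronic energy between the separate, relaxed molecules of the two sides at ωB97M-V/def2-TZVP//B3LYP-D3(BJ)/def2-SVP in the gas phase for the formyl member, -44.9 kcal/mol, is higher than that for the methyl member, -49.5 kcal/mol.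

And the O2-C5 distance at the transition state: does it go along with the barrier here?

In this pair the lower barrier in electronic energy above the separated molecules at ωB97M-V/def2-TZVP//B3LYP-D3(BJ)/def2-SVP in the gas phase goes with the shorter O2-C5 distance at the transition state.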